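Student: How high is the barrier of this step, when one saddle point seems to carry several numbers?

Tutor: Start from the bonds in `C[CH:1]=[N+:3]=[N-:2].CS/[CH:6]=[CH:8]/C>>CS[C@H:6]1[C@H:1](C)[N:3]=[N:2][C@@H:8]1C`. C1-C6 is a new bond and N2-C8 is a new bond, so two bonds form. Nothing is drawn as breaking outright: C1-N3 drops to a single bond, and C6-C8 drops to a single bond. C1 is the diazo carbon that carries a methyl group, N2 is the terminal nitrogen, C6 is the alkene carbon that bears sulfur, and C8 is the alkene carbon that bears a methyl group. Walk around the product through C6, C1, N3, N2 and C8, and you have closed a ring of five atoms. As drawn, from left to right, this step is a 1,3-dipolar cycloaddition of a diazo compound to an alkene.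

Three things stay open. From which point is the barrier counted? How far does the number move when the same geometries go to other levels? And where does the step end?

One convention covers the energies that come: the level is ωB97M-V/def2-TZVP//B3LYP-D3(BJ)/def2-SVP in the gas phase, the energies are given in electronic energy and a barrier is counted from the separated molecules, unless something else is named. On that footing the step has a barrier that comes to 13.8 kcal/mol in electronic energy above the separated molecules at ωB97M-V/def2-TZVP//B3LYP-D3(BJ)/def2-SVP in the gas phase.

Two partners offer a second zero, the complex they form at the reactant end of the path. From that complex the calculation has a barrier that comes to 17.9 kcal/mol in electronic energy above the complex of the two partners at ωB97M-V/def2-TZVP//B3LYP-D3(BJ)/def2-SVP in the gas phase. How far apart do the two zeros lie at the level of the geometries? Counted from the complex of the two partners the barrier in electronic energy at B3LYP-D3(BJ)/def2-SVP in the gas phase is 5.8 kcal/mol higher than counted from the separated molecules. Keep basis-set superposition in mind: with a double-zeta basis, partners that sit close use each other's basis functions, so the complex and the saddle point both come out a few kcal/mol too low relative to the separated molecules.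

Now hold the structures still and change the way the energy is worked out. With the saddle point and the minima on both sides kept as optimised at B3LYP-D3(BJ)/def2-SVP, the barrier in electronic energy above the separated molecules in the gas phase comes to 10.7 kcal/mol at B3LYP-D3(BJ)/def2-SVP, 9.0 kcal/mol at B3LYP-D3(BJ)/6-31G(d), 11.6 kcal/mol at M06-2X/6-31G(d), 9.9 kcal/mol at PBE0-D3(BJ)/def2-SVP and 13.8 kcal/mol at ωB97M-V/def2-TZVP. What shift does each level bring? With B3LYP-D3(BJ)/def2-SVP as the reference, B3LYP-D3(BJ)/6-31G(d)//B3LYP-D3(BJ)/def2-SVP gives a barrier, counted from the separated molecules, that is 1.7 kcal/mol lower, in electronic energy in the gas phase. Next in line, with B3LYP-D3(BJ)/def2-SVP as the reference, M06-2X/6-31G(d)//B3LYP-D3(BJ)/def2-SVP moves the barrier, counted from the separated molecules, by no more than 0.9 kcal/mol, in electronic energy in the gas phase: the two values count as about the same. And for the last of the three, with B3LYP-D3(BJ)/def2-SVP as the reference, PBE0-D3(BJ)/def2-SVP//B3LYP-D3(BJ)/def2-SVP moves the barrier, counted from the separated molecules, by no more than 0.8 kcal/mol, in electronic energy in the gas phase: the two values count as about the same.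

What remains is the end of the path, the ring as drawn. The step has a -28.9 kcal/mol reaction energy in electronic energy between the minima at the two ends of the path at B3LYP-D3(BJ)/def2-SVP in the gas phase. The path carries a -37.0 kcal/mol reaction energy in electronic energy between the minima at the two ends of the path at ωB97M-V/def2-TZVP//B3LYP-D3(BJ)/def2-SVP in the gas phase.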